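What changes between the bonds when `c1ccc(C[C:2]([CH2:3][O:9][CH:8]=[CH2:7])=[CH2:4])cc1>>c1ccc(C[C:2](=[CH2:3])[CH2:4][CH2:7][CH:8]=[O:9])cc1` is read from left to right, and what sits at each reacting atom?

The bond to be made is C7-C4, and the bond to be broken is O9-C3. As drawn, from left to right, this step is a Claisen-type [3,3]-sigmatropic rearrangement of an allyl vinyl or allyl aryl ether, sulfide or amine.

Now read the left-hand structure, `[CH2:7]=[CH:8][O:9][CH2:3][C:2](=[CH2:4])Cc1ccccc1`, atom by atom. It is an ether, and O9 carries two carbon arms. One arm is a vinyl group: O9 is bonded to C8, a carbon with one hydrogen, and C8 is double-bonded to C7, a terminal methylene carbon. The other arm starts at C3, a methylene carbon bonded to O9 and to C2. C2 bears no hydrogen. Its three partners are C3, C4 through a double bond, and a benzyl group, which is a methylene link to an unsubstituted phenyl ring. C4 is a second terminal methylene carbon.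

Follow the chain C4, C2, C3, O9, C8, C7: its two ends are the atoms of the new bond. Both ends carry hydrogens alone, and the benzyl group on C2 is the one substituent on these reacting atoms. At the saddle point, the six reacting atoms form a ring in the shape of a boat.

Along the chain, C8-O9 rises to a double bond and C3-C2 rises to a double bond. C7-C8 drops to a single bond and C2-C4 drops to a single bond.

The product, `[CH2:3]=[C:2]([CH2:4][CH2:7][CH:8]=[O:9])Cc1ccccc1`, is an open chain: C8 now bears an aldehyde oxygen, and C2 now bears a terminal methylene group, C3, beside its benzyl group.

Geometries from B3LYP-D3(BJ)/def2-SVP; on them electronic energies in the gas phase, barriers from the reactant at its lowest located minimum. This step's barrier is 38.9 kcal/mol at M06-2X/def2-TZVP and 37.8 kcal/mol at ωB97M-V/def2-TZVP: it moves by -1.1 kcal/mol. The class's own record, 2,091 steps computed alike: a median move of -1.1 kcal/mol, eight of ten from -1.6 kcal/mol to -0.2 kcal/mol: this step lies inside that span. The barrier at M06-2X/def2-TZVP with the class's median added came within 0.9 kcal/mol of the barrier at ωB97M-V/def2-TZVP in eight of ten or more of these steps: allow for as much on a next step of the class. Tried on this step: 37.8 kcal/mol expected, 37.8 kcal/mol found at ωB97M-V/def2-TZVP: off by 0.0 kcal/mol, inside the allowance.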